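`O[CH:7]=[O:3].C[CH:4]1C[C:9]1(C)[NH2:5]`

What happens to the barrier of this step between formic acid and an aminocyclopropane when a second kind of calculation is applied to it, and what do I allow for on a next step of its class?

Start from the drawing, where C7 of formic acid carries a hydrogen, a hydroxyl group and the doubly bonded O3, and the amine's ring carries a methyl group on C4, and a methyl group and the amino nitrogen N5 on C9: `O[CH:7]=[O:3].C[CH:4]1C[C:9]1(C)[NH2:5]>>[H]/[N:5]=[C:9](/C)C[CH:4](C)[CH:7](O)[OH:3]`. A carbon-carbon bond forms, a hydrogen-oxygen bond forms, a carbon-carbon bond breaks, a hydrogen-nitrogen bond breaks, a carbon-nitrogen single bond becomes a double bond and a carbon-oxygen double bond becomes a single bond: this pattern the step shares with the other members of its class, steps that start from two molecules, all from a public data set, all recomputed alike. Membership goes by the changing bonds and by which of them share an atom, not by what else the molecules bear; the largest member has 10 non-hydrogen atoms.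

In the amine, C4 and C9 are neighbours in a three-membered ring, and an unlabelled methylene carbon joined to both completes it. C4-C9 breaks, which opens that ring. C7-C4 forms, linking the acid carbon to the ring carbon with the methyl group. N5-H5 breaks and O3-H5 forms, so H5 passes from the nitrogen to the oxygen of the former carbonyl. C9-N5 rises to a double bond, and C7-O3 drops to a single bond. At the saddle point C7, C4, C9, N5, H5 and O3 form a ring of six atoms. The product is an open chain with an imine at C9, whose N5 bears one hydrogen, and with two hydroxyl groups on C7.

Counted from the separated molecules: electronic energies, gas phase, geometries from B3LYP-D3(BJ)/def2-SVP throughout. 43.0 kcal/mol at M06-2X/def2-TZVP, 42.9 kcal/mol at ωB97M-V/def2-TZVP: this step's barrier moves by -0.1 kcal/mol between the two. Of its class 98 steps are computed alike: for them that move has a median of +1.6 kcal/mol, and eight of ten lie between +0.6 kcal/mol and +2.7 kcal/mol: this step lies under the lower end of that span. Take the barrier at M06-2X/def2-TZVP of a next step computed alike and add the median of its class; the barrier at ωB97M-V/def2-TZVP should lie within 1.1 kcal/mol of that: the sum lay that near in eight of ten or more of the steps counted. If nothing is added, this step's barrier at M06-2X/def2-TZVP is 0.1 kcal/mol off the one at ωB97M-V/def2-TZVP; once the median is added the distance is 1.7 kcal/mol (the sum: 44.6 kcal/mol): outside the allowance; here the barrier at M06-2X/def2-TZVP taken as it is lies nearer than the sum. This step belongs to the 98 steps counted.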